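`CC[C:1](=[O:5])/[C:3](c1ccccn1)=[C:8](/C)[O:6][SiH3:7]`

C1 carries an ethyl group and the doubly bonded oxygen O5. Its neighbour C3 bears a pyridyl ring and is doubly bonded to C8, which carries a methyl group and O6. The silyl group, with its silicon Si7, sits on O6. O5 and O6 thus stand on C1 and C8, the two neighbours of C3. The step as drawn is `CC[C:1](=[O:5])/[C:3](c1ccccn1)=[C:8](/C)[O:6][SiH3:7]>>CC/[C:1]([O:5][SiH3:7])=[C:3](\c1ccccn1)[C:8](C)=[O:6]`. As drawn, from left to right, this step is a 1,5-shift of a silyl group between the two oxygens of a silyl enol ether of a 1,3-dicarbonyl compound. O5-Si7 forms and O6-Si7 breaks. C1-C3 rises to a double bond, C8-O6 rises to a double bond, O5-C1 drops to a single bond and C3-C8 drops to a single bond.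

From these structures one would expect a cyclic transfer with five-coordinate silicon at the transition state. The forecaster reasoned that silicon would take extra ligands readily. Such a transition state was taken to be easier to reach than one for an analogous proton or alkyl transfer, a mistake in the case of the proton, which passes between the oxygens of the corresponding enol with almost no barrier. The pyridyl ring was thought to act mostly as a spectator. The forecaster reasoned that a more substituted enol double bond should be marginally favoured, but was mistaken to apply that here, as the enol double bond is tetrasubstituted in both reactant and product. An ethyl ketone should likewise be marginally favoured over a methyl ketone. These effects were expected to largely cancel and leave the step essentially thermoneutral, very slightly downhill.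

The first question is how high the saddle point lies. Energies are given in electronic energy at ωB97M-V/def2-TZVP//B3LYP-D3(BJ)/def2-SVP in the gas phase, unless something else is named, and a barrier is counted from the reactant at its lowest located minimum. The calculation finds a barrier in electronic energy above the reactant at its lowest located minimum at ωB97M-V/def2-TZVP//B3LYP-D3(BJ)/def2-SVP in the gas phase that comes to 4.9 kcal/mol. The blind forecast of 18.0 kcal/mol for the barrier in electronic energy above the reactant at its lowest located minimum at ωB97M-V/def2-TZVP//B3LYP-D3(BJ)/def2-SVP in the gas phase was 13.1 kcal/mol too high.

The height of this one saddle point can be quoted in several kinds of energy. The first correction yields a barrier in electronic energy with zero-point energy above the reactant at its lowest located minimum at ωB97M-V/def2-TZVP//B3LYP-D3(BJ)/def2-SVP in the gas phase that comes to 5.0 kcal/mol. One step on stands a barrier in enthalpy above the reactant at its lowest located minimum at ωB97M-V/def2-TZVP//B3LYP-D3(BJ)/def2-SVP in the gas phase that comes to 4.5 kcal/mol. Next comes a barrier in free energy (harmonic, 1 atm) above the reactant at its lowest located minimum at ωB97M-V/def2-TZVP//B3LYP-D3(BJ)/def2-SVP in the gas phase that comes to 5.7 kcal/mol. A change of standard state gives a barrier in free energy (harmonic, 1 M) above the reactant at its lowest located minimum at ωB97M-V/def2-TZVP//B3LYP-D3(BJ)/def2-SVP in the gas phase that comes to 5.7 kcal/mol.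

The treatment of low modes after Grimme places each vibration's entropy between that of a harmonic oscillator and that of a free rotor, closer to the rotor the softer the vibration, while zero-point energy and enthalpy stay harmonic. This treatment leads to a barrier in free energy (low modes after Grimme, 1 atm) above the reactant at its lowest located minimum at ωB97M-V/def2-TZVP//B3LYP-D3(BJ)/def2-SVP in the gas phase that comes to 5.6 kcal/mol. With the other standard state the calculation arrives at a barrier in free energy (low modes after Grimme, 1 M) above the reactant at its lowest located minimum at ωB97M-V/def2-TZVP//B3LYP-D3(BJ)/def2-SVP in the gas phase that comes to 5.6 kcal/mol.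

Turning to the level of theory, keeping the structures of the saddle point and of the minima on both sides as B3LYP-D3(BJ)/def2-SVP gave them, the barrier in electronic energy above the reactant at its lowest located minimum in the gas phase is 4.7 kcal/mol at B3LYP-D3(BJ)/def2-SVP, 4.5 kcal/mol at B3LYP/6-31G(d), 4.9 kcal/mol at M06-2X/6-31G(d), 5.6 kcal/mol at ωB97X-D/6-311+G(d,p) and 4.9 kcal/mol at ωB97M-V/def2-TZVP. Set against the geometry's own level, going from B3LYP-D3(BJ)/def2-SVP to B3LYP/6-31G(d)//B3LYP-D3(BJ)/def2-SVP, in electronic energy in the gas phase, moves the barrier, counted from the reactant at its lowest located minimum, by 0.2 kcal/mol, which counts as about the same. In the same comparison, going from B3LYP-D3(BJ)/def2-SVP to M06-2X/6-31G(d)//B3LYP-D3(BJ)/def2-SVP, in electronic energy in the gas phase, moves the barrier, counted from the reactant at its lowest located minimum, by 0.2 kcal/mol, which counts as about the same. The last of these comparisons is this: going from B3LYP-D3(BJ)/def2-SVP to ωB97X-D/6-311+G(d,p)//B3LYP-D3(BJ)/def2-SVP, in electronic energy in the gas phase, moves the barrier, counted from the reactant at its lowest located minimum, by 0.9 kcal/mol, which counts as about the same.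

What remains is where the step leads. The step has a reaction energy of -0.9 kcal/mol in electronic energy between the minima at the two ends of the path at ωB97M-V/def2-TZVP//B3LYP-D3(BJ)/def2-SVP in the gas phase. It shows a reaction energy of -1.0 kcal/mol in electronic energy between the minima at the two ends of the path at B3LYP-D3(BJ)/def2-SVP in the gas phase. It also has a reaction energy of 0.0 kcal/mol in electronic energy between the separate, relaxed molecules of the two sides at ωB97M-V/def2-TZVP//B3LYP-D3(BJ)/def2-SVP in the gas phase. The blind forecast of -0.5 kcal/mol for the reaction energy in electronic energy between the separate, relaxed molecules of the two sides at ωB97M-V/def2-TZVP//B3LYP-D3(BJ)/def2-SVP in the gas phase was 0.5 kcal/mol too low, which counts as a hit.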